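`C/[N:6]=[N+:9](\C)[N-:8]C(=O)C(F)(F)F.C1CC1[C:1]#[CH:7]>>C[N:6]1[N:9](C)[N:8](C(=O)C(F)(F)F)[CH:7]=[C:1]1C1CC1`

`COC(=O)[N-:8]/[N+:9](C)=[N:6]/C.C1CC1[C:1]#[CH:7]>>COC(=O)[N:8]1[N:9](C)[N:6](C)[C:1](C2CC2)=[CH:7]1`

Each of the two reactions drawn here, read from left to right, is a 1,3-dipolar cycloaddition of an azimine to an alkyne.

Both reactions share one alkyne, cyclopropylacetylene, and one azimine chain of three nitrogen atoms. In the alkyne, a triple bond joins C1, which bears a cyclopropyl ring, to C7, which bears a hydrogen. In the azimine, N6 carries a methyl group and a double bond to N9. The central atom N9 carries a second methyl group and a formal positive charge, and N8 carries a formal negative charge and a carbonyl group. In the trifluoroacetyl member and the methoxycarbonyl member alike, two bonds form, N6-C1 and N8-C7, and no bond breaks. N6-N9 drops to a single bond, and C1-C7 drops to a double bond. The one group that is changed sits on N8, an atom that gains a bond. In the trifluoroacetyl member, the carbonyl carbon on N8 bears a trifluoromethyl group; in the methoxycarbonyl member, it bears a methoxy group. Each product is a neutral five-membered ring of three nitrogen atoms and two carbon atoms, running N6, N9, N8, C7, C1. Its ring double bond joins C1 and C7. The cyclopropyl ring stands on C1, beside N6, and the hydrogen on C7, beside N8.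

Both levels use one set of geometries, optimised at B3LYP-D3(BJ)/def2-SVP; a barrier means, for both members, the height above the separated molecules; which barrier is the lower is said only for gaps over 1.0 kcal/mol; the numbers compared are electronic energies in the gas phase. The trifluoroacetyl member's barrier stands at 15.4 kcal/mol and the methoxycarbonyl member's at 16.7 kcal/mol at B3LYP/def2-SVP: the trifluoroacetyl member has the lower barrier, by 1.3 kcal/mol. The trifluoroacetyl member comes to a barrier of 6.4 kcal/mol at B3LYP-D3(BJ)/def2-SVP, the methoxycarbonyl member to one of 7.7 kcal/mol: the trifluoroacetyl member has the lower barrier, by 1.3 kcal/mol. Between B3LYP/def2-SVP and B3LYP-D3(BJ)/def2-SVP the two barriers move by -9.0 kcal/mol (the trifluoroacetyl member) and -9.0 kcal/mol (the methoxycarbonyl member); the gap, the methoxycarbonyl member's barrier less the trifluoroacetyl member's, stays at +1.3 kcal/mol: unchanged to the tenth. Taking the counted pairs of the class together, 354 pairs of 297 reactions, the median size of a barrier's move is 8.6 kcal/mol, that of a gap's move 0.4 kcal/mol; 0.8 kcal/mol or less is the move of eight gaps in ten; of the 214 pairs with a called gap at B3LYP/def2-SVP the order is the same at B3LYP-D3(BJ)/def2-SVP for 196, the other way round for 2 and too close to call for 16; this pair is one of those counted. Should a further pair of this class come up, the estimate of the gap at B3LYP-D3(BJ)/def2-SVP is the gap at B3LYP/def2-SVP, to within 0.8 kcal/mol in eight cases of ten; against a gap's 0.4 kcal/mol, a barrier's own median move is 8.6 kcal/mol: twice as much or more; these numbers leave aside how near either level comes to the truth. This pair's own move of the gap, 0.0 kcal/mol, lies within the 0.8 kcal/mol that covers eight cases of ten; the trifluoroacetyl member has the lower barrier at B3LYP/def2-SVP and at B3LYP-D3(BJ)/def2-SVP alike: the order holds.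

How often such an estimate holds was counted on some computed cases of the class; for further cases it may hold less often.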